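`C[Si](C)(C)C/[CH:4]=[O+:1]/[BH3-:7]`

A trimethylsilylmethyl group and one hydrogen sit on the carbonyl carbon C4 in the reaction as drawn, `C[Si](C)(C)C/[CH:4]=[O+:1]/[BH3-:7]>>C[Si](C)(C)C[CH2:4][O:1][BH2:7]`. The step drawn here, read from left to right, is a hydride shift from boron to carbon in the Lewis adduct of a borane and a carbonyl compound.

What is the reactant made of? One molecule, `[BH3-:7]/[O+:1]=[CH:4]/C[Si](C)(C)C`, holds everything that reacts. Silicon carries three methyl groups and a methylene, and that methylene is the neighbour of C4, which puts one carbon between silicon and the reacting carbon. C4 is joined to O1 by a double bond. O1 carries a formal positive charge and has B7 as its second neighbour. B7 carries a formal negative charge and three hydrogens, of which H7 is one. The two formal charges sit on adjacent atoms, and the molecule as a whole is neutral.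

Which bonds change? B7-H7 breaks and H7-C4 forms: one bond is lost and one is new, in the same step. C4-O1 drops to a single bond. B7-O1 is drawn as a single bond on both sides. C4 and B7 are both bonded to O1, so H7 passes between two neighbours of the same atom, and no second molecule takes part. The other two hydrogens remain on boron. The silicon, its three methyl groups and the methylene keep the bonds they have as drawn.

What is new in the product, `[BH2:7][O:1][CH2:4]C[Si](C)(C)C`? C4 now bears two hydrogens, the former H7 among them, beside the methylene and O1. O1 bears two single bonds and no formal charge. B7 bears two hydrogens and O1, and its formal charge is gone as well.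

Geometries from B3LYP-D3(BJ)/def2-SVP; on them electronic energies in the gas phase, barriers from the reactant at its lowest located minimum. -1.4 kcal/mol: by so much this step's barrier moves from B3LYP-D3(BJ)/def2-SVP, 15.9 kcal/mol, to ωB97M-V/def2-TZVP, 14.5 kcal/mol. That move has a median of -1.8 kcal/mol in its class (120 steps computed alike) and runs from -2.6 kcal/mol to -0.8 kcal/mol in eight of ten: this step lies inside that span. The barrier at B3LYP-D3(BJ)/def2-SVP with the class's median added came within 1.0 kcal/mol of the barrier at ωB97M-V/def2-TZVP in eight of ten or more of these steps: allow for as much on a next step of the class. This step's own sum, 14.1 kcal/mol, misses its barrier at ωB97M-V/def2-TZVP by 0.4 kcal/mol: within the allowance; without the median added the miss is 1.4 kcal/mol; this step is one of the 120 steps counted.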